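Two bonds have to be made and one broken in `[CH2:7]=[O+:6][O-:8].COCC1([OH:4])CCCC1>>COCC1([O:4][CH2:7][O:6][OH:8])CCCC1`: C7-O4 forms, O8-H4 forms and O4-H4 breaks. The carbonyl oxide `[CH2:7]=[O+:6][O-:8]` has its methylene carbon C7 joined to O6, which carries the positive formal charge, and O6 is joined to O8, which carries the negative one. In the alcohol `COCC1([OH:4])CCCC1`, O4 holds H4 and stands on a carbon of a five-membered ring, and that carbon also bears the methoxymethyl group. In the product `COCC1([O:4][CH2:7][O:6][OH:8])CCCC1` a chain runs from O4 through C7 and O6 to O8, and O8 holds the former H4. C7-O6, drawn double in the carbonyl oxide, drops to a single bond. O6 keeps its two neighbours, C7 and O8, on both sides of the arrow, and the formal charges on O6 and O8 are gone in the product. The ring and the methoxymethyl group stand unchanged.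

As drawn, from left to right, this step is an addition of the O-H bond of a single water or alcohol molecule across a carbonyl oxide, computed in the gas phase.

Now the path can be followed from the reactant end, with the labels in view. What follows is electronic energy at B3LYP-D3(BJ)/def2-SVP in the gas phase, with each barrier counted from the complex of the two partners, wherever nothing else is named. The charges are IAO charges and the bond orders are of Wiberg's kind, in the IAO basis. The path has a single stage.

Where along the path does the transition state lie? The transition state is reached at 28% of the stretch of the path in which the bonds change. The bonds to read at this saddle point are C7-O4, O8-H4 and O4-H4. 28% of the way along the stretch of the path in which the bonds change, the electronic energy at B3LYP-D3(BJ)/def2-SVP in the gas phase lies 5.8 kcal/mol above the complex of the two partners; C7-O4 measures 2.03 Å (bond order 0.32), O8-H4 measures 1.56 Å (0.22), O4-H4 measures 1.04 Å (0.66).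

Now the climb itself. How high is this saddle point? The calculation has a 5.8 kcal/mol barrier above the complex of the two partners, in electronic energy at B3LYP-D3(BJ)/def2-SVP in the gas phase. Beside it stands a 4.3 kcal/mol barrier above the complex of the two partners, in electronic energy at ωB97M-V/def2-TZVP//B3LYP-D3(BJ)/def2-SVP in the gas phase.

How far have the bond changes come at this point? Judged by how far the bond changes have come at the transition state, 19% on average (under 40% early, over 60% late), the transition state is early; the per cent of the stretch says where it lies on the way, which is another measure.

Which of the changing bonds stands furthest along at the saddle point? At the transition state, O8-H4 is less advanced than C7-O4, and at the transition state, C7-O4 is further along than O4-H4. At the transition state, O8-H4 and O4-H4 are about equally far along.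

O4-H4 and O8-H4 share H4, and C7-O4 shares O4 with O4-H4. Do O8-H4 and O4-H4 change together or one after the other? Along the path O8-H4 and O4-H4 change together.

And where on the stretch does each bond pass the midpoint of its change? C7-O4 reaches half of its change at 43% of the stretch of the path in which the bonds change, O8-H4 reaches half of its change at 46% of that stretch, and O4-H4 reaches half of its change at 46% of that stretch.

How do C7-O4, O8-H4 and O4-H4 stand toward the close of the stretch? 97% of the way along the stretch of the path in which the bonds change, the electronic energy at B3LYP-D3(BJ)/def2-SVP in the gas phase lies 30.7 kcal/mol below the complex of the two partners; C7-O4 measures 1.42 Å (bond order 0.96), O8-H4 measures 0.98 Å (0.79), O4-H4 measures 1.82 Å (0.08). From the point at 97% of that stretch the energy has 4.7 kcal/mol yet to fall to the minimum at the product end of the path. The path carries a reaction energy of -35.4 kcal/mol between the minima at the two ends of the path, in electronic energy at B3LYP-D3(BJ)/def2-SVP in the gas phase.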